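`CS[C:2](=[S:4])[O:1][C@:6](C)(C(C)=O)[CH3:9]`

H9-S4 forms, H9-C9 breaks and C6-O1 breaks in `CS[C:2](=[S:4])[O:1][C@:6](C)(C(C)=O)[CH3:9]>>CS[C:2]([SH:4])=[O:1].CC(=O)[C:6](C)=[CH2:9]`. The step drawn here, read from left to right, is a Chugaev elimination. On the left stands one molecule, the xanthate ester `CS[C:2](=[S:4])[O:1][C:6](C)([CH3:9])C(C)=O`. Its C2 carries a methylthio group, the double-bonded sulfur S4 and the oxygen O1. O1 links C2 to C6, and C6 carries an acetyl group and two methyl groups, one of which is C9. C9 has three hydrogens, H9 among them, while C6 has none. On the right stand two molecules. One is `CS[C:2](=[O:1])[SH:4]`, in which C2 carries the methylthio group, the carbonyl oxygen O1 and the sulfur S4, and S4 bears the former H9. The other is the enone `[CH2:9]=[C:6](C)C(C)=O`, in which C6 carries an acetyl group and a methyl group and is double-bonded to C9, a methylene end with two hydrogens. H9 passes from C9 to S4: H9-S4 is the new bond and H9-C9 is lost. C6-O1 breaks, and that parts the two product molecules. C9-C6 rises to a double bond. O1-C2 rises to a double bond, and C2-S4 drops to a single bond. A reaction energy is the difference between the separate, relaxed molecules of the two sides; only the level of the energy changes: the geometries are those of B3LYP-D3(BJ)/def2-SVP; all energies are electronic energies in the gas phase. For this step the calculation gives a reaction energy of 12.1 kcal/mol at B3LYP-D3(BJ)/def2-SVP and of 6.2 kcal/mol at B3LYP-D3(BJ)/def2-TZVP: the reaction energy shifts by -5.9 kcal/mol. Over 148 counted steps of this class, the same change of level shifts the reaction energy by -5.9 kcal/mol in the median, by -7.3 kcal/mol to -5.0 kcal/mol in eight of ten; this step is among those counted and lies inside that span. As to a further step of the class, the class's rule gives its reaction energy at B3LYP-D3(BJ)/def2-TZVP as the one at B3LYP-D3(BJ)/def2-SVP less 5.9 kcal/mol, give or take 1.4 kcal/mol, as far as that span reaches from the median; it is the shift's spread that the margin measures: how near either level comes to the true value is another matter. On this step 12.1 kcal/mol less 5.9 kcal/mol gives 6.2 kcal/mol, which is the value computed at B3LYP-D3(BJ)/def2-TZVP to the tenth.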